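Let us take the drawing slowly, beginning with the groups around the atoms that react. One partner is `[N-]=[N+]=Nc1cccc(F)c1`, an aryl azide: a chain of three nitrogens on a benzene ring, with a fluorine meta to the chain. The other partner is `C=C(C)S(C)(=O)=O`, a carbon-carbon double bond with a methylene at one end and, at the other, a carbon bearing a methyl group and a methylsulfonyl group. With labels on the reacting atoms, the whole step reads `Fc1cccc([N:1]=[N+:7]=[N-:3])c1.CS(=O)(=O)[C:5](C)=[CH2:2]>>CS(=O)(=O)[C@:5]1(C)[N:1](c2cccc(F)c2)[N:7]=[N:3][CH2:2]1`.

Now we go through the labels. N1 is the nitrogen that carries the aryl ring. N7 stands in the middle of the chain with the formal positive charge, and N3 is the terminal nitrogen with the formal negative charge. C5 is the alkene carbon with the methyl and methylsulfonyl groups on it, and C2 is the methylene carbon with its two hydrogens. In the drawn product N1 is joined to C5 and N3 to C2, so a five-membered ring closes, holding N1, N7, N3, C2 and C5. Two bonds form, N1-C5 and N3-C2. C5-C2 drops to a single bond, and N1-N7 drops to a single bond as well. In the product as drawn, C5 carries four different substituents: the methyl group, the methylsulfonyl group, N1 and C2.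

The step drawn here, read from left to right, is a 1,3-dipolar cycloaddition of an azide to an alkene.

For the energies along the way, unless something else is named, an energy here is an electronic energy at B3LYP-D3(BJ)/def2-SVP in the gas phase and a barrier is counted from the complex of the two partners. Bond orders are Wiberg bond orders in the IAO basis.

We keep our eyes on the pairs N1, C5 and N3, C2. Once 26% of the stretch of the path in which the bonds change lies behind, the electronic energy at B3LYP-D3(BJ)/def2-SVP in the gas phase has come to 16.4 kcal/mol above the complex of the two partners; N1-C5 measures 2.34 Å (bond order 0.15), N3-C2 measures 2.24 Å (0.20).

Now to the five reacting atoms N1, N7, N3, C2 and C5: where does the transition state lie? The transition state lies at 45% of the stretch of the path in which the bonds change.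

How high is the saddle point that the pairs N1, C5 and N3, C2 have to cross? The calculation finds a barrier that comes to 19.8 kcal/mol in electronic energy above the complex of the two partners at B3LYP-D3(BJ)/def2-SVP in the gas phase. Beside it stands a barrier that comes to 24.2 kcal/mol in electronic energy above the complex of the two partners at ωB97M-V/def2-TZVP//B3LYP-D3(BJ)/def2-SVP in the gas phase.

How far have N1-C5 and N3-C2 come at that saddle point? At the transition state the two forming bonds stand, on average, at 39% of their change in bond order; under 40% counts as early and over 60% as late, so it is early; the per cent of the stretch measures something else, the place on the way.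

We now read N1-C5 and N3-C2 once more. Once 99% of the stretch of the path in which the bonds change lies behind, the electronic energy at B3LYP-D3(BJ)/def2-SVP in the gas phase has come to 6.8 kcal/mol below the complex of the two partners; N1-C5 measures 1.59 Å (bond order 0.89), N3-C2 measures 1.49 Å (0.98).

At 99% of that stretch the path is not yet at its end: the energy there lies 9.3 kcal/mol above the minimum at the product end of the path. The computed step has a reaction energy that comes to -16.1 kcal/mol in electronic energy between the minima at the two ends of the path at B3LYP-D3(BJ)/def2-SVP in the gas phase.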